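In `CC(C)(C)[C:8](=[O:7])[CH2:4][B:2]1OCCCO1>>CC(C)(C)[C:8]([O:7][B:2]1OCCCO1)=[CH2:4]`, a tert-butyl group sits on the carbonyl carbon C8, and the methylene carbon C4 next to C8 bears the boron atom B2. The step drawn here, read from left to right, is a 1,3-shift of boron from carbon to oxygen in an alpha-boryl ketone. B2 stands in a six-membered ring made up of boron, two oxygen atoms and three methylene carbons, and its third bond, outside that ring, goes to C4. Boron thus has three neighbours as drawn, two of them oxygen and one carbon. The carbonyl oxygen O7 is bonded to C8 alone and carries no other group. The chain B2, C4, C8, O7 links boron to this oxygen through two carbons. In the product, `[CH2:4]=[C:8]([O:7][B:2]1OCCCO1)C(C)(C)C`, the new bond B2-O7 joins boron to the former carbonyl oxygen, and B2-C4 is lost. C8-O7 drops to a single bond, and C4-C8 rises to a double bond, which leaves C4 as a terminal methylene end with two hydrogens. The geometries come from B3LYP-D3(BJ)/def2-SVP; the barriers, electronic energies in the gas phase, count from the reactant at its lowest located minimum. The barrier of this step: 27.9 kcal/mol at B3LYP-D3(BJ)/def2-SVP; 26.0 kcal/mol at ωB97M-V/def2-TZVP; the move, -1.9 kcal/mol. In its class 88 steps are computed alike, median move -1.7 kcal/mol; the middle eight tenths reach from -2.7 kcal/mol to -0.8 kcal/mol: this step lies inside that span. For a next step of this class computed alike, add the class's median to its barrier at B3LYP-D3(BJ)/def2-SVP and allow 1.0 kcal/mol either way for the barrier at ωB97M-V/def2-TZVP: for eight of ten or more of the counted steps the allowance was enough. If nothing is added, this step's barrier at B3LYP-D3(BJ)/def2-SVP is 1.9 kcal/mol off the one at ωB97M-V/def2-TZVP; counting the median in, the sum is 26.2 kcal/mol, the distance 0.2 kcal/mol: within the allowance. This step belongs to the 88 steps counted.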